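Read this step with me on the board: `O=[C:9]1[N:8](COC(F)(F)F)[C:5](=O)[N:4]1COC(F)(F)F>>O=[C:9]=[N:8]COC(F)(F)F.O=[C:5]=[N:4]COC(F)(F)F`. The first thing the forecaster thought on seeing these structures was that a fully synchronous split would be orbitally awkward. As drawn, from left to right, this step is an uncatalysed gas-phase cycloreversion of an isocyanate dimer (a 1,3-diazetidine-2,4-dione).

Now read the drawn ring. It has four atoms, two carbons that each carry a carbonyl oxygen and two nitrogens that each carry an arm ending in a trifluoromethyl group. C9 and C5 are the carbons, N8 and N4 the nitrogens. N8-C5 and C9-N4 break, while N8-C9 and N4-C5 each rise to a double bond, and you are left with two identical isocyanates.

What should all this mean for the shape of the transition state? The forecaster reasoned that one ring bond should stretch considerably farther than the other. Both should be stretched, but neither should be severed.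

And how high should the barrier be? The forecaster reasoned that the arms on N8 and N4 would withdraw electron density through their oxygen and fluorines. That should weaken the donation of each nitrogen lone pair into the ring carbonyls, and the forecaster mistakenly thought that the withdrawal, which in fact makes the lone pair less available, should also ease that lone pair into the new double bond. The forecaster judged that this would lower the barrier somewhat. The loss of two strong bonds should still make the split costly. Where should the transition state sit on the path? The forecaster concluded from the two stretches that it should be central.

Now to the calculation, and first to its ground rules: unless something else is named, an energy here is an electronic energy at ωB97M-V/def2-TZVP on geometries from B3LYP-D3(BJ)/def2-SVP in the gas phase, and a barrier is counted from the minimum at the reactant end of the path. What separates the two ends of the path? The calculation gives an 11.6 kcal/mol reaction energy in electronic energy between the minima at the two ends of the path at ωB97M-V/def2-TZVP//B3LYP-D3(BJ)/def2-SVP in the gas phase. And how high is the climb on the way there? The computed answer is a barrier of 38.0 kcal/mol in electronic energy above the minimum at the reactant end of the path at ωB97M-V/def2-TZVP//B3LYP-D3(BJ)/def2-SVP in the gas phase. The blind forecast of 34.0 kcal/mol for the barrier in electronic energy above the minimum at the reactant end of the path at ωB97M-V/def2-TZVP//B3LYP-D3(BJ)/def2-SVP in the gas phase was 4.0 kcal/mol too low.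

Turn to the ring bonds. The optimised ring starts with N8-C5 measuring 1.43 Å at the reactant end of the path and C9-N4 measuring 1.43 Å. How far have they stretched at the saddle point? Next comes N8-C5 measuring 1.75 Å at the transition state. The forecast of 1.90 Å for N8-C5 was 0.15 Å too long, which counts as a hit. And its partner? The calculation has C9-N4 measuring 2.31 Å. The forecast of 2.15 Å for C9-N4 was 0.16 Å too short.

How far has each bond come? For that you need one more convention: the charges are IAO charges and the bond orders are of Wiberg's kind, in the IAO basis, at B3LYP-D3(BJ)/def2-SVP. Look at the nitrogens first. N4 carries -0.26 e on N4 at the reactant end of the path and then -0.46 e on N4 at the transition state, and N8 carries -0.26 e on N8 at the reactant end of the path and then -0.26 e on N8 at the transition state. The path runs in one stage, with a synchronicity of 0.74 at the transition state. The two bonds that stay in the fragments show an N8-C9 bond order of 1.56 at the transition state and an N4-C5 bond order of 1.53. The two that break show an N8-C5 bond order of 0.49 and a C9-N4 bond order of 0.13. In terms of progress, N8-C5 has made 51% of its change in bond order, and C9-N4 has made 86% of its change in bond order. On average the two breaking bonds stand at 69% of their change in bond order. The blind forecast that the transition state would be central does not hold: the saddle point is late.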